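`CO/[CH:8]=[CH:3]/[CH:9]=[CH2:6].C[C:1](C1CC1)=[S:2]`

The ring of reacting atoms at the saddle point has six atoms, C8, C3, C9, C6, S2 and C1, and they come from the two molecules in `CO/[CH:8]=[CH:3]/[CH:9]=[CH2:6].C[C:1](C1CC1)=[S:2]>>CO[C@H:8]1[CH:3]=[CH:9][CH2:6][S:2][C@@:1]1(C)C1CC1`. Four of them belong to the chain of `[CH2:6]=[CH:9]/[CH:3]=[CH:8]/OC`, which carries a methoxy group on C8 and ends in a methylene group at C6. The other two are the carbon and the sulfur of the thiocarbonyl group in `C[C:1](=[S:2])C1CC1`, where C1 bears a methyl group and a cyclopropyl group. Reading across the arrow, C8-C1 forms and C6-S2 forms, so the two molecules join at both ends of the chain. C1-S2 drops to a single bond, as do C8-C3 and C9-C6, while C3-C9 rises to a double bond. The product, `CO[C@H:8]1[CH:3]=[CH:9][CH2:6][S:2][C@@:1]1(C)C1CC1`, is a six-membered ring that holds S2, with C8 and C1 as neighbouring ring atoms.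

The step drawn here, read from left to right, is a hetero-Diels-Alder reaction of a diene with a thiocarbonyl compound.

The saddle point is endo, with the cyclopropyl group as the reference group. It was optimised at B3LYP-D3(BJ)/def2-SVP in the gas phase, as were the minima on both sides, and every other level in this account is a single point on those geometries.

What is open here is numerical. How high is the barrier at the level of the geometry? What does each of the two other levels give for this saddle point? What do the three levels give for the reaction energy, and by how much does each single-point barrier differ from the barrier at the level of the geometry?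

Unless the sentence names something else, read every energy as electronic energy at B3LYP-D3(BJ)/def2-SVP in the gas phase and every barrier as measured from the separated molecules. The geometry's own level gives the step a barrier of 9.9 kcal/mol at B3LYP-D3(BJ)/def2-SVP in the gas phase, in electronic energy, above the separated molecules. On the optimised structures, one single point brings a barrier of 14.9 kcal/mol at M06-2X/def2-TZVP//B3LYP-D3(BJ)/def2-SVP in the gas phase, in electronic energy, above the separated molecules. The other single point brings a barrier of 16.7 kcal/mol at ωB97X-D/6-311+G(d,p)//B3LYP-D3(BJ)/def2-SVP in the gas phase, in electronic energy, above the separated molecules.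

Now the reaction energies. From the geometry's own level comes a reaction energy of -25.6 kcal/mol at B3LYP-D3(BJ)/def2-SVP in the gas phase, in electronic energy, between the separate, relaxed molecules of the two sides. The first of the single points gives a reaction energy of -26.7 kcal/mol at M06-2X/def2-TZVP//B3LYP-D3(BJ)/def2-SVP in the gas phase, in electronic energy, between the separate, relaxed molecules of the two sides. The second gives a reaction energy of -28.0 kcal/mol at ωB97X-D/6-311+G(d,p)//B3LYP-D3(BJ)/def2-SVP in the gas phase, in electronic energy, between the separate, relaxed molecules of the two sides.

What remains is the size of each shift in the barrier, taken in the same order of levels. Set against B3LYP-D3(BJ)/def2-SVP, M06-2X/def2-TZVP//B3LYP-D3(BJ)/def2-SVP raises the barrier, counted from the separated molecules, by 5.0 kcal/mol; both barriers are in electronic energy in the gas phase. For the remaining level, set against B3LYP-D3(BJ)/def2-SVP, ωB97X-D/6-311+G(d,p)//B3LYP-D3(BJ)/def2-SVP raises the barrier, counted from the separated molecules, by 6.8 kcal/mol; both barriers are in electronic energy in the gas phase.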